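`F[C:4]([CH:3]=[CH2:8])=[CH2:9].N#C[C:1]#[C:5]C#N`

A fluorine atom sits on C4 of the diene `[CH2:8]=[CH:3][C:4](=[CH2:9])F`, next to the methylene end C9. The other inner atom, C3, bears one hydrogen and stands next to the methylene end C8. In the alkyne `N#C[C:1]#[C:5]C#N`, each of the triple-bonded carbons C1 and C5 bears a cyano group. The step as drawn is `F[C:4]([CH:3]=[CH2:8])=[CH2:9].N#C[C:1]#[C:5]C#N>>N#C[C:1]1=[C:5](C#N)[CH2:9][C:4](F)=[CH:3][CH2:8]1`. As drawn, from left to right, this step is a Diels-Alder reaction with an alkyne as the dienophile.

Which atoms of the two molecules are joined? The two methylene ends of the diene bond to the two carbons of the alkyne: C8 to C1 and C9 to C5. C8-C1 and C9-C5 are the two new bonds.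

What becomes of the bonds already there? Within the diene, C8-C3 drops to a single bond, C4-C9 drops to a single bond, and C3-C4 rises to a double bond. C1-C5 is triple in the alkyne and double in the product.

Where does the fluorine stand relative to the new bonds? C4 lies one bond from C9 and two bonds from C8, so the two methylene ends of the diene differ as drawn. The alkyne bears the same group at both ends, so C1 and C5 differ in their labels alone.

What is new in the product? A six-membered carbon ring, closed by the two new bonds. Its two cyano groups share one ring double bond, and the fluorine stands on the other. The former methylene ends are now ring methylene groups separating these two double bonds.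

Counted from the separated molecules: electronic energies, gas phase, geometries from B3LYP-D3(BJ)/def2-SVP throughout. At B3LYP/def2-SVP this step's barrier is 21.2 kcal/mol, at B3LYP-D3(BJ)/def2-SVP 13.1 kcal/mol: a move by -8.1 kcal/mol. Of its class 78 steps are computed alike: for them that move has a median of -8.5 kcal/mol, and eight of ten lie between -9.8 kcal/mol and -7.3 kcal/mol: this step lies inside that span. The barrier at B3LYP/def2-SVP with the class's median added came within 1.3 kcal/mol of the barrier at B3LYP-D3(BJ)/def2-SVP in eight of ten or more of these steps: allow for as much on a next step of the class. For this step the sum is 12.7 kcal/mol and the barrier at B3LYP-D3(BJ)/def2-SVP 13.1 kcal/mol: 0.4 kcal/mol apart, within the allowance; taken as it is, the barrier at B3LYP/def2-SVP misses that at B3LYP-D3(BJ)/def2-SVP by 8.1 kcal/mol; this step is one of the 78 steps counted.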